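At the reactant end of the path, before any bond has started to change, two molecules stand apart. The reaction as drawn is `C[N:5]=[N+:4]=[N-:7].COB(OC)[C:9]#[CH:8]>>COB(OC)[c:9]1[n:7][n:4][n:5](C)[cH:8]1`. As drawn, from left to right, this step is a 1,3-dipolar cycloaddition of an azide to an alkyne. The azide is `C[N:5]=[N+:4]=[N-:7]`, a chain of three nitrogen atoms. N5 at one end bears a methyl group. N4 in the middle carries a formal positive charge and bears no group. N7 at the other end carries a formal negative charge and also bears no group. The drawing joins N5 to N4 and N4 to N7 by double bonds. The alkyne is `[CH:8]#[C:9]B(OC)OC`, with a triple bond between C8 and C9. C8 is the terminal carbon and bears a hydrogen atom. C9 bears a boron atom, and that boron is joined in turn to two methoxy groups through their oxygen atoms. The reacting atoms of the alkyne therefore have a hydrogen atom on one carbon and a boron group on the other, while the reacting atoms of the azide have a methyl group on one end and nothing on the other. Two bonds form in this step, each joining one end of the azide chain to one alkyne carbon. N5-C8 forms between the methyl-bearing nitrogen and the hydrogen-bearing carbon. N7-C9 forms between the unsubstituted terminal nitrogen and the boron-bearing carbon. No bond breaks: N5-N4, N4-N7 and C8-C9 all remain in place. The product is `COB(OC)[c:9]1[cH:8][n:5](C)[n:4][n:7]1`, a triazole, drawn as a five-membered ring of three nitrogen atoms and two carbon atoms, with no formal charges. Going round this ring, one meets C9, N7, N4, N5 and C8, and then C9 again. The methyl group stays on N5, the hydrogen atom on C8, and the boron group with its two methoxy groups on C9, while N4 and N7 bear no group. C8 lies between N5 and C9, so the methyl group and the boron group stand on ring atoms separated by one ring position. At the saddle point, the reacting atoms N5, N4, N7, C9 and C8 form a ring of five atoms. Energies are electronic, at B3LYP-D3(BJ)/def2-SVP in the gas phase, counted from the complex of the two partners; how far a bond has come means the share made of its change in Wiberg bond order between the path's two ends. The step has a barrier of 18.2 kcal/mol and a reaction energy of -66.0 kcal/mol. The saddle point has N5-C8 at 2.05 Å (bond order 0.34) and N7-C9 at 2.33 Å (bond order 0.26). The 145 steps of its class, computed alike, have a median of 22% for how far the two forming bonds have come at the saddle point, and eight of ten lie between 21% and 24%; here it is 23% on the mean: this step lies at the upper edge of that span, within a point of its end. These steps split at their median reaction energy, -66.6 kcal/mol: the more downhill half has its saddle points at a median of 21%, the other half at 22%: within a point of each other: in this class the two halves do not part; this step is of the less downhill half. Beside two other classes computed alike, from the most downhill on, each with its median reaction energy and the median of how far the bonds have come at its saddle points: this step's class, 145 steps: -66.6 kcal/mol, 22%; a six-electron ring closure of a dienylketene to a cyclohexa-2,4-dienone, 94 steps: -28.2 kcal/mol, 28%; a loss of dihydrogen from a five-membered ring (a 1,4-elimination across the ring), 128 steps: +10.1 kcal/mol, 47%. Within 2 points of the median of this step's class: there lie eight of ten or more of its steps, and so much a next step of the class has to allow for.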